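`N#CC[C:6]([C-:3](C#N)[N+:2](c1ccccc1)=[CH2:7])=[O:1]`

Look first at what sits around the reacting atoms. C7 is a methylene end, drawn double-bonded to N2. N2 carries the positive charge and a phenyl group. Next to N2 stands C3, which carries the negative charge and a cyano group. C3 is also bonded to C6, a carbonyl carbon that holds O1 and a cyanomethyl group. Here is the whole change as drawn: `N#CC[C:6]([C-:3](C#N)[N+:2](c1ccccc1)=[CH2:7])=[O:1]>>N#CC[C:6]1=[C:3](C#N)[N:2](c2ccccc2)[CH2:7][O:1]1`. As drawn, from left to right, this step is a ring closure of an acyl azomethine ylide to a 4-oxazoline.

What has to happen? O1 meets C7, and C7-O1 forms as the new bond. As drawn, N2-C7 drops to a single bond, C6-O1 drops to a single bond, and C3-C6 rises to a double bond. The product `N#CCC1=C(C#N)N(c2ccccc2)CO1` contains a ring of five atoms, and the two formal charges of the reactant are gone.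

So you have two open questions. How high is the barrier on the way to that ring? And does one saddle point give you one number, or several?

Let us put numbers on it. What follows is electronic energy at ωB97M-V/def2-TZVP on geometries from B3LYP-D3(BJ)/def2-SVP in the gas phase, with each barrier counted from the reactant at its lowest located minimum, wherever nothing else is named. Counted that way, the calculation gives a 5.9 kcal/mol barrier in electronic energy above the reactant at its lowest located minimum at ωB97M-V/def2-TZVP//B3LYP-D3(BJ)/def2-SVP in the gas phase.

Now walk through the kinds of energy. Bring in the zero-point energy, and you have a 6.2 kcal/mol barrier in electronic energy with zero-point energy above the reactant at its lowest located minimum at ωB97M-V/def2-TZVP//B3LYP-D3(BJ)/def2-SVP in the gas phase.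

What is the enthalpy of activation? It is the heat taken up at constant pressure on passing from the reactant to the saddle point. For this step you find a 5.6 kcal/mol barrier in enthalpy above the reactant at its lowest located minimum at ωB97M-V/def2-TZVP//B3LYP-D3(BJ)/def2-SVP in the gas phase.

Next comes free energy, and here the step has a 6.9 kcal/mol barrier in free energy (harmonic, 1 atm) above the reactant at its lowest located minimum at ωB97M-V/def2-TZVP//B3LYP-D3(BJ)/def2-SVP in the gas phase. Turn to the treatment of the low modes, and you read a 6.7 kcal/mol barrier in free energy (low modes after Grimme, 1 atm) above the reactant at its lowest located minimum at ωB97M-V/def2-TZVP//B3LYP-D3(BJ)/def2-SVP in the gas phase.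

What about the standard state? The harmonic treatment gives a 6.9 kcal/mol barrier in free energy (harmonic, 1 M) above the reactant at its lowest located minimum at ωB97M-V/def2-TZVP//B3LYP-D3(BJ)/def2-SVP in the gas phase. The Grimme treatment gives a 6.7 kcal/mol barrier in free energy (low modes after Grimme, 1 M) above the reactant at its lowest located minimum at ωB97M-V/def2-TZVP//B3LYP-D3(BJ)/def2-SVP in the gas phase.

Where does the step lead? The step has a reaction energy that comes to -7.5 kcal/mol in electronic energy between the minima at the two ends of the path at ωB97M-V/def2-TZVP//B3LYP-D3(BJ)/def2-SVP in the gas phase. It also has a reaction energy that comes to -4.3 kcal/mol in electronic energy between the minima at the two ends of the path at B3LYP-D3(BJ)/def2-SVP in the gas phase.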